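`[H]/N=[CH:7]\[O:1][N:9](C)C`

The bonds to be made and broken run between the labelled atoms N9, C7 and O1: `[H]/N=[CH:7]\[O:1][N:9](C)C>>[H]/N=[CH:7]\[N+:9](C)(C)[O-:1]`. The bonds that change in this step: a carbon-nitrogen bond forms and a carbon-oxygen bond breaks; the members of its class, steps that start from one molecule, drawn from two public data sets and recomputed here, share this pattern. In the steps of one class the same bonds change and the same ones share an atom; the members have at most 10 non-hydrogen atoms.

N9-C7 is the bond to make and C7-O1 the bond to break, and both end at C7. C7 carries one hydrogen and stands between two heteroatoms: a double bond joins it to an imine nitrogen, which bears one hydrogen of its own, and a single bond joins it to O1. O1 has two neighbours, C7 and N9, and is neutral as drawn. N9 is a neutral amine nitrogen whose three substituents are O1 and two methyl groups. C7 and N9 have no bond between them in the reactant; O1 stands between them, so the new bond joins two atoms that are one atom apart. One molecule goes in and one comes out, an isomer of the first. The product is an amine oxide. With the new N9-C7 bond, N9 bears a formal positive charge. C7-O1 is lost, and O1 has N9 as its sole neighbour and bears a formal negative charge. C7 now has two nitrogens as neighbours.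

In this class one molecule passes through the saddle point; level, geometries and harmonic frequencies: B3LYP-D3(BJ)/def2-SVP, gas phase; both barriers count from the minimum at the reactant end of the path. Zero-point energy is what a molecule's vibrations keep at absolute zero; a barrier takes in its change from starting point to saddle point. The electronic barrier of this step, 43.3 kcal/mol, becomes 42.3 kcal/mol with zero-point energy: the correction amounts to -1.0 kcal/mol. 111 steps counted for the class: a median correction of -1.9 kcal/mol, four in five between -2.2 kcal/mol and -1.4 kcal/mol; this step's correction lies over that range. With 1.9 kcal/mol taken off, the electronic barrier met the barrier with zero-point energy within 0.5 kcal/mol in at least four of five counted steps; the same serves for a further step of the class. Checked on this step itself: 41.4 kcal/mol from the rule, 42.3 kcal/mol from the calculation, a distance of 0.9 kcal/mol, outside the margin.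

How often such an estimate holds was counted on some computed cases of the class; for further cases it may hold less often.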